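Start with what the forecaster could see, and what it could not. It had the two drawn structures, the list of bonds that change, the method and the medium; it had no number from the calculation. You have the same drawing before you now: `[Cl-:7].CC(=O)[CH2:4][Br:6]>>CC(=O)[CH2:4][Cl:7].[Br-:6]`. A halide anion meets a ketone that carries a bromine on the methylene carbon next to the carbonyl group. Names come next: partner A is `[Cl-:7]`, which bears Cl7, and partner B is `CC(=O)[CH2:4][Br:6]`, which bears C4 and Br6. What must happen? Cl7-C4 forms and C4-Br6 breaks, both at the same carbon, and the methyl group on the other side of the carbonyl group takes no part in the drawing.

How did the reasoning go from there? The forecaster pictured chloride approaching C4 from the side opposite to bromine. It reasoned that bromide would leave readily and that chloride would remain a competent nucleophile in this medium. The forecaster argued that the neighbouring carbonyl group should overlap with the two partial bonds and spread out the negative charge, so the barrier was expected to lie under that of a simple primary alkyl bromide. On the look of the saddle point, the forecaster thought that swapping one halide for the other would change the energy only slightly, so the transition state should be central. For the lengths, it reasoned that a bond from carbon to chlorine would be the shorter of the two kinds, and the partial bond to bromine was expected to be the longer one at the saddle point.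

Now to the calculation, geometry before energy. Where do the bonds begin and end? The optimised structures show a C4-Br6 distance of 1.98 Å at the reactant end of the path, and on the other side a Cl7-C4 distance of 1.83 Å at the product end of the path. At the saddle point you find a single imaginary frequency of 385i cm-1, and the motion belongs to the two halogen bonds: Cl7-C4 makes up 54% of the stretching of the two forming and breaking bonds in the imaginary mode, while C4-Br6 makes up 46% of the stretching of the two forming and breaking bonds in the imaginary mode. How long is the entering bond there? The optimised saddle point has a Cl7-C4 distance of 2.36 Å at the transition state. The forecast of 2.35 Å for Cl7-C4 is 0.01 Å shorter than the calculated value and counts as a hit. The leaving bond is the next to ask about, and it comes out as a C4-Br6 distance of 2.52 Å. For this second length, the forecast of 2.45 Å for C4-Br6 is 0.07 Å shorter than the calculated value and counts as a hit.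

Lengths are one way to look at a saddle point; bond orders and charges are another. A word on terms: by bond order is meant the Wiberg bond order in the IAO basis, by charge the IAO charge, at B3LYP-D3(BJ)/ma-def2-SVP (with p functions on hydrogen). The two partial bonds show a Cl7-C4 bond order of 0.42 at the transition state and a C4-Br6 bond order of 0.42. How far has each come? Cl7-C4 has made 43% of its change in bond order, and C4-Br6 has made 56% of its change in bond order. On average the two forming and breaking bonds stand at 50% of their change in bond order. As to where the saddle point stands on the path, the blind forecast that the transition state would be central holds: the transition state is central.

Follow the charge as well. Chlorine carries -0.97 e on Cl7 at the reactant end of the path and -0.60 e on Cl7 at the transition state. Bromine carries -0.09 e on Br6 at the reactant end of the path and -0.59 e on Br6 at the transition state. Counted by molecule, partner A has given up 0.40 e of charge at the transition state.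

That leaves the height of the climb, and you need the convention before any energy: unless something else is named, an energy here is an electronic energy at PBE0-D3(BJ)/def2-TZVP on geometries from B3LYP-D3(BJ)/ma-def2-SVP (with p functions on hydrogen) in a conductor-like polarizable continuum model of acetonitrile, and a barrier is counted from the separated molecules; the geometries were optimised in that medium too. How high is it, then? For this displacement the computed result is a barrier of 9.6 kcal/mol in electronic energy above the separated molecules at PBE0-D3(BJ)/def2-TZVP//B3LYP-D3(BJ)/ma-def2-SVP (with p functions on hydrogen) in a conductor-like polarizable continuum model of acetonitrile. On that height, the blind forecast of 12.0 kcal/mol for the barrier in electronic energy above the separated molecules at PBE0-D3(BJ)/def2-TZVP//B3LYP-D3(BJ)/ma-def2-SVP (with p functions on hydrogen) in a conductor-like polarizable continuum model of acetonitrile lies 2.4 kcal/mol over the calculated value.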